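Student: This open chain closes into two rings; what does the step look like, and what should I allow for on a barrier of its kind?

Tutor: Begin with the drawing, `[H]/[N:5]=[CH:8]\[CH:7]=[C:1]=N>>N=[C:1]1[CH:7]2[NH:5][CH:8]12`. N5 carries one hydrogen and a double bond to C8, C8 and C7 carry one hydrogen each, and C1 bears two double bonds, one to C7 and one to an unlabelled nitrogen that ends the chain and carries a hydrogen of its own. What changes in this step is this: a carbon-carbon bond forms, a carbon-nitrogen bond forms, a carbon-carbon double bond becomes a single bond and a carbon-nitrogen double bond becomes a single bond; the class of this step holds steps that start from one molecule, taken from a public data set and computed anew, that share one pattern of such changes with it. Membership goes by the changing bonds and by which of them share an atom, not by what else the molecule bears; the largest member has 9 non-hydrogen atoms. The reactant is one open chain of five non-hydrogen atoms. C8-C1 forms, joining the carbon next to N5 to the carbon that bears the end nitrogen. C7-N5 forms, joining the other inner carbon to N5. C7-C1 drops to a single bond, and C8-N5 drops to a single bond. At the saddle point the reacting atoms form a ring of four atoms. New in the product are two three-membered rings that share the bond joining C7 and C8: one holds C1, C7 and C8, the other N5, C7 and C8. C7 and C8 each now bear one hydrogen and bonds to C1, N5 and each other; N5 bears its hydrogen and two single bonds to carbon, and C1 bears two single bonds to carbon beside its double bond to the end nitrogen. Barriers from the minimum at the reactant end of the path, in electronic energy, in the gas phase, on geometries optimised at B3LYP-D3(BJ)/def2-SVP. +0.7 kcal/mol: by so much this step's barrier moves from M06-2X/def2-TZVP, 79.3 kcal/mol, to ωB97M-V/def2-TZVP, 80.0 kcal/mol. Among the 91 steps of its class computed alike the median move is -1.3 kcal/mol; between -2.8 kcal/mol and +0.5 kcal/mol lie eight of ten: this step lies over the upper end of that span. Here the allowance outweighs the class's median move, -1.3 kcal/mol; take the barrier at M06-2X/def2-TZVP of a next step computed alike and add the median of its class; the barrier at ωB97M-V/def2-TZVP should lie within 1.8 kcal/mol of that: eight of ten or more of the counted steps lay inside. 0.7 kcal/mol is this step's miss with nothing added, 2.0 kcal/mol its miss with the median added (79.3 kcal/mol gives 78.0 kcal/mol, against 80.0 kcal/mol at ωB97M-V/def2-TZVP); the second is outside the allowance; on this step the median added makes the miss larger, not smaller. The 91 steps counted include this step.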